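`C/[CH:5]=[CH:3]/[CH:9]=[CH2:4].N#C[C:8]#[C:2]C#N>>C[C@H:5]1[CH:3]=[CH:9][CH2:4][C:8](C#N)=[C:2]1C#N`

`CS(=O)(=O)/[CH:5]=[CH:3]/[CH:9]=[CH2:4].N#C[C:8]#[C:2]C#N>>CS(=O)(=O)[C@H:5]1[CH:3]=[CH:9][CH2:4][C:8](C#N)=[C:2]1C#N`

The pair shown is made of two reactions of a single class: each time, from left to right as drawn, a Diels-Alder reaction with an alkyne as the dienophile.

The single change between the two structures is the group on C5: the methyl member carries a methyl group there, the methylsulfonyl member a methylsulfonyl group, attached through its sulfur atom. On the left-hand side of each reaction stand two separate molecules. One is an open chain of four carbons, C5, C3, C9 and C4, drawn with double bonds at C5-C3 and C4-C9 and a single bond at C9-C3, with C4 as a methylene end. The other is the alkyne, with a triple bond at C8-C2 and a cyano group on each of these two carbons. On the right-hand side of each reaction stands one molecule, a six-membered ring of C5, C3, C9, C4, C8 and C2. Two bonds form, C4-C8 and C5-C2, and they close the ring. C9-C3 rises to a double bond. C4-C9 drops to a single bond, and so does C3-C5. C8-C2, triple on the left-hand side, is drawn double on the right-hand side. No bond between labelled atoms is gone. The changed group stands directly on C5, an atom whose bonds change: on the left-hand side at the end of the chain, on the right-hand side on a ring carbon bonded to C2 and C3.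

The same structures, those optimised at B3LYP-D3(BJ)/def2-SVP, are used at both levels; a reaction energy is, for both members, the difference between the separate, relaxed molecules of the two sides, left-hand side subtracted from right-hand side; a difference of 1.0 kcal/mol or less is too close to call; above that, the lower reaction energy is the more negative or less positive one; the reaction energies compared are electronic ones, for the gas phase.

At B3LYP/def2-SVP the methyl member shows a reaction energy of -56.1 kcal/mol, the methylsulfonyl member one of -57.7 kcal/mol: a difference of 1.6 kcal/mol, and the methylsulfonyl member lies lower.

For the reaction energy at B3LYP-D3(BJ)/def2-SVP the calculation returns -65.2 kcal/mol for the methyl member and -69.7 kcal/mol for the methylsulfonyl member: a difference of 4.5 kcal/mol, and the methylsulfonyl member lies lower.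

The difference, the methylsulfonyl member's reaction energy less the methyl member's, is itself a reaction energy: that of a formal exchange, the methylsulfonyl member's reaction run forwards and the methyl member's run backwards.

Between B3LYP/def2-SVP and B3LYP-D3(BJ)/def2-SVP the shifts in reaction energy are -9.1 kcal/mol for the methyl member, -12.0 kcal/mol for the methylsulfonyl member; the difference was -1.6 kcal/mol and becomes -4.5 kcal/mol: a change of 2.9 kcal/mol.

For this class the count runs over 112 pairs, which draw on 157 reactions: a reaction energy shifts by 9.1 kcal/mol in the median, a difference by 0.3 kcal/mol (sizes only); eight in ten differences change by 0.8 kcal/mol at most; a lower member is named at B3LYP/def2-SVP in 89 pairs; at B3LYP-D3(BJ)/def2-SVP that member stays lower in 87, gives way in none, and the call is too close in 2; this pair was itself counted for the class.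

If a pair is a new one of this class, carry the difference at B3LYP/def2-SVP over unchanged; eight times out of ten the difference at B3LYP-D3(BJ)/def2-SVP lies within 0.8 kcal/mol of that; the ranking is kept in 87 of 89 ranked pairs; for a single reaction energy the median shift is 9.1 kcal/mol: at least twice a difference's 0.3 kcal/mol; the accuracy of either level is not what these counts test.

This pair: a change of 2.9 kcal/mol in the difference, outside the 0.8 kcal/mol that covers eight pairs in ten; the methylsulfonyl member stays the lower member, at B3LYP/def2-SVP and at B3LYP-D3(BJ)/def2-SVP.

How often such an estimate holds was counted on some computed cases of the class; for further cases it may hold less often.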